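The reactant `C[C:1]1=[C:4](N)C[C:8](=O)[O:3]1` is a ring of five atoms. O3 is the ring oxygen, and it joins C1 to C8. C1 bears a methyl group and is drawn with a double bond to C4. C4 bears an amino group, and a methylene group links it onward to C8. C8 is a carbonyl carbon, with its own oxygen outside the ring.

What must change to reach the product `C[C:1](=[O:3])[C@:4]1(N)C[C:8]1=O`? C8-O3 breaks and C8-C4 forms. C1-O3 rises to a double bond, so that C1 becomes the carbon of an acetyl group. C1-C4 drops to a single bond. C4, the methylene carbon and C8 now make up a ring of three atoms, and C4 holds both the amino group and the acetyl group. With labels the whole step is `C[C:1]1=[C:4](N)C[C:8](=O)[O:3]1>>C[C:1](=[O:3])[C@:4]1(N)C[C:8]1=O`.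

Which atoms take part at the saddle point? C8 passes from O3 to C4, and C1 joins these two. The reacting atoms C1, O3, C8 and C4 form a ring of four atoms there.

How high is the climb, and from where is it counted? For every energy that comes next, barriers are counted from the minimum at the reactant end of the path; unless something else is named they are given in electronic energy, in the gas phase, at B3LYP-D3(BJ)/def2-SVP. The calculation gives a barrier in electronic energy above the minimum at the reactant end of the path at B3LYP-D3(BJ)/def2-SVP in the gas phase that comes to 55.3 kcal/mol. For the way across to the product it gives a reaction energy in electronic energy between the minima at the two ends of the path at B3LYP-D3(BJ)/def2-SVP in the gas phase that comes to 38.9 kcal/mol.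

How much of that barrier rests on the dispersion term? The structures are kept as they were optimised for all that comes now. With the term left out the calculation gives a barrier in electronic energy above the minimum at the reactant end of the path at B3LYP/def2-SVP//B3LYP-D3(BJ)/def2-SVP in the gas phase that comes to 55.5 kcal/mol. Put as a shift, at B3LYP-D3(BJ)/def2-SVP, in electronic energy, the D3(BJ) dispersion term moves the barrier, counted from the minimum at the reactant end of the path, by 0.2 kcal/mol, which counts as about the same.

What comes of the change to the next level? Here the calculation gives a barrier in electronic energy above the minimum at the reactant end of the path at M06-2X/def2-TZVP//B3LYP-D3(BJ)/def2-SVP in the gas phase that comes to 57.5 kcal/mol. Against the geometry's own level, going from B3LYP-D3(BJ)/def2-SVP to M06-2X/def2-TZVP//B3LYP-D3(BJ)/def2-SVP, in electronic energy in the gas phase, raises the barrier, counted from the minimum at the reactant end of the path, by 2.2 kcal/mol. The reaction energy is next, and the calculation gives a reaction energy in electronic energy between the minima at the two ends of the path at M06-2X/def2-TZVP//B3LYP-D3(BJ)/def2-SVP in the gas phase that comes to 38.9 kcal/mol.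

And the remaining level? For the barrier the calculation gives a barrier in electronic energy above the minimum at the reactant end of the path at ωB97M-V/def2-TZVP//B3LYP-D3(BJ)/def2-SVP in the gas phase that comes to 56.1 kcal/mol. For the two ends of the path it gives a reaction energy in electronic energy between the minima at the two ends of the path at ωB97M-V/def2-TZVP//B3LYP-D3(BJ)/def2-SVP in the gas phase that comes to 39.0 kcal/mol. As for the barrier's shift, going from B3LYP-D3(BJ)/def2-SVP to ωB97M-V/def2-TZVP//B3LYP-D3(BJ)/def2-SVP, in electronic energy in the gas phase, moves the barrier, counted from the minimum at the reactant end of the path, by 0.8 kcal/mol, which counts as about the same.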